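`COC(=O)C[C@H]1c2ccccc2[N:2]=[C:4]([N:8]2[CH2:3][CH2:1][O:6][CH2:7][CH2:5]2)N1C1CCCCC1`

A cyclohexyl group on one ring nitrogen and the doubly bonded N2 both flank C4, and a benzo ring and a methyl ester side chain sit at the far end of that same six-membered ring: `COC(=O)C[C@H]1c2ccccc2[N:2]=[C:4]([N:8]2[CH2:3][CH2:1][O:6][CH2:7][CH2:5]2)N1C1CCCCC1`. The origin of both geometries and energies is a neural network potential named OrbMol v2. The moving part is the other six-membered ring, C5-C7-O6-C1-C3-N8, in which O6 lies opposite N8 and N8 carries the bond to C4. No bond forms or breaks: this is a morpholine ring leaving its chair.

The forecaster, working from the drawing and the motion alone, started from the familiar profile of a carbocyclic ring passing out of its chair, with a half-chair-like barrier and a twist form some way above the chair. Oxygen at O6 was taken to remove some hydrogen eclipsing while its shorter bonds tightened the ring, and the twist form was thought to lie slightly higher than in the carbocycle. N8 was read as no ordinary amine nitrogen: it donated its lone pair to C4, sat flattened, and left one ring torsion soft, which was judged to trim the barrier a little. The cyclohexyl group and N2 flanking C4 were thought to force the morpholine out of the plane around C4 and to crowd C3 and C5, so the chair carried some strain that the twist form could partly relieve. The ester and the benzo ring were set aside as too remote to act directly. The forecaster therefore committed to a barrier just under the carbocyclic figure and a twist form well above the chair.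

How much energy does the ring need to leave its chair? Counting starts at the starting form, in gas-phase electronic energy, save where noted. The search located a saddle point 8.2 kcal/mol above the start in electronic energy. The path was traced from one initial conformer. For the barrier in electronic energy the forecast was 9.6 kcal/mol, 1.4 kcal/mol too high. What, then, of the end of the step? Counted from the start, the final form is 3.4 kcal/mol higher in electronic energy. The guess for the end minus the start in electronic energy, 6.0 kcal/mol, turned out 2.6 kcal/mol too high. The same profile gives 4.8 kcal/mol in electronic energy for the reverse step. The thermal treatment yields 8.3 kcal/mol as the free energy of activation at 298 K (low modes after Grimme). The free energy of the step at 298 K comes to 3.1 kcal/mol. The potential was built to copy ωB97M-V in def2-TZVPD. How does the geometry travel along this path? A chair stands at the start and a twist-boat at the end. The ring's puckering amplitude is 0.55 Å in the chair, 0.58 Å at the saddle and 0.74 Å in the twist-boat. At the corner that joins the two rings, the angles and the tilt are the values to read. The total of the bond angles around N8 reads 357° at the transition state, against about 355° in the chair and about 355° in the twist-boat. At the transition state the tilt about C4-N8, counted from flat, comes to about 25°. The other chair lies beyond this step and was not calculated.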